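`C1CC[CH:9]=[N+:5]([O-:3])C1.C1COC([C:4]#[CH:8])O1`

Two bonds have to be made, C9-C8 and O3-C4, in the reaction `C1CC[CH:9]=[N+:5]([O-:3])C1.C1COC([C:4]#[CH:8])O1>>C1CC[C@@H:9]2[N:5](C1)[O:3][C:4](C1OCCO1)=[CH:8]2`. C9 is a ring carbon that carries one hydrogen and a double bond to N5. N5 bears the formal positive charge, and O3, bonded to N5, bears the formal negative one. That ring holds six atoms: N5, C9 and four further carbons. On the other partner, C8 is the terminal carbon of the triple bond and carries a hydrogen. C4 is the inner carbon of that triple bond, and it is joined to a ring of five atoms, two of them oxygen. C9-N5 drops to a single bond. C8-C4 is triple on the left of the arrow and double on the right. In the drawn product, O3 stands between N5 and C4, and C8 stands between C4 and C9. N5 and O3 carry no formal charge there. A new ring of five atoms is fused to the six-membered ring of the drawn product.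

The step drawn here, read from left to right, is a 1,3-dipolar cycloaddition of a nitrone to an alkyne. The path has a single stage.

A drawing is silent on energies and distances, and neither can be taken on trust from an arrow. Energies are given in electronic energy at B3LYP-D3(BJ)/def2-SVP in the gas phase and a barrier is counted from the complex of the two partners, unless something else is named. Charges are IAO charges and bond orders are Wiberg bond orders in the IAO basis. How far apart are C9 and C8, and O3 and C4, near the start of the stretch in which the bonds change? 2% of the way along the stretch of the path in which the bonds change, the electronic energy at B3LYP-D3(BJ)/def2-SVP in the gas phase lies 7.3 kcal/mol above the complex of the two partners; C9-C8 measures 2.70 Å (bond order 0.05), O3-C4 measures 2.54 Å (0.06).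

Where does the transition state lie? The transition state comes at 43% of the stretch of the path in which the bonds change. What do the bond changes themselves say of that point? Judged by how far the bond changes have come at the transition state, 30% on average (under 40% early, over 60% late), the transition state is early; the per cent of the stretch says where it lies on the way, which is another measure.

How high is the barrier at the two levels of the calculation? The calculation gives a barrier of 14.2 kcal/mol at B3LYP-D3(BJ)/def2-SVP in the gas phase, in electronic energy, above the complex of the two partners. Beside it stands a barrier of 15.8 kcal/mol at ωB97M-V/def2-TZVP//B3LYP-D3(BJ)/def2-SVP in the gas phase, in electronic energy, above the complex of the two partners.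

What separates C9 from C8, and O3 from C4, at the transition state? 43% of the way along the stretch of the path in which the bonds change, the electronic energy at B3LYP-D3(BJ)/def2-SVP in the gas phase lies 14.2 kcal/mol above the complex of the two partners; C9-C8 measures 2.21 Å (bond order 0.32), O3-C4 measures 2.12 Å (0.29).

And still, at 43% of that stretch the path is not yet at its end: the energy there lies 54.9 kcal/mol above the minimum at the product end of the path. For the whole step the calculation finds a -40.7 kcal/mol reaction energy at B3LYP-D3(BJ)/def2-SVP in the gas phase, in electronic energy, between the minima at the two ends of the path.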